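The reaction `N#Cc1cccc([N:8]=[N+:7]=[N-:5])c1.FC(F)(F)C[C:4]#[CH:2]>>N#Cc1cccc(-[n:8]2[n:7][n:5][cH:2][c:4]2CC(F)(F)F)c1` has to make two bonds, N8-C4 and N5-C2, and as drawn it breaks none. N8 is the azide nitrogen that stands on the aromatic ring, the ring that also carries the cyano group in a meta relation to it. N7 is the central nitrogen of the azide, with a formal positive charge, and N5 is its terminal nitrogen, with a formal negative charge. On the alkyne, C2 is the terminal carbon and bears hydrogen, while C4 is the inner carbon and bears a methylene group, which in turn carries the trifluoromethyl group. Each end of the azide unit thus meets one end of the triple bond: N8 goes to C4 and N5 goes to C2. The drawn product holds a five-membered ring with three nitrogen atoms and two carbon atoms. In it, N8 keeps the aromatic ring, C4 keeps the methylene group and C2 keeps its hydrogen. N7 stands between N8 and N5 on both sides of the arrow, and C4 stays bonded to C2. The cyano group and the trifluoromethyl group appear unchanged on the two sides of the drawing.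

The step drawn here, read from left to right, is a 1,3-dipolar cycloaddition of an azide to an alkyne.

Two conventions apply from here on. The setting, unless another is named: electronic energy, B3LYP-D3(BJ)/def2-SVP, the gas phase, with a barrier measured from the complex of the two partners. The bond orders are of Wiberg's kind, in the IAO basis. The path runs in one stage.

Where on the path does the transition state lie? The transition state comes at 29% of the stretch of the path in which the bonds change. How far have the forming bonds come at the transition state? The two forming bonds have made 23% of their change in bond order at the transition state, on average: by that measure (under 40% early, over 60% late) it is early; where it lies on the way, in per cent of the stretch, is another measure. How high is the barrier that leads to it? The calculation gives a barrier that comes to 21.0 kcal/mol above the complex of the two partners, in electronic energy at B3LYP-D3(BJ)/def2-SVP in the gas phase. Right beside it stands a barrier that comes to 25.4 kcal/mol above the complex of the two partners, in electronic energy at ωB97M-V/def2-TZVP//B3LYP-D3(BJ)/def2-SVP in the gas phase.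

Then the atoms to look at are N8 and C4, and N5 and C2. 52% into the stretch of the path in which the bonds change, the electronic energy at B3LYP-D3(BJ)/def2-SVP in the gas phase stands at 11.6 kcal/mol above the complex of the two partners; N8-C4 is 2.06 Å long (bond order 0.52), N5-C2 is 1.78 Å long (0.73). N8 and C4, and N5 and C2, remain the atoms to read at the next point on the way. 98% into that stretch the energy stands at -49.0 kcal/mol; N8-C4 is 1.49 Å long (bond order 1.13), N5-C2 is 1.38 Å long (1.29). From the point at 98% of that stretch the energy has 13.7 kcal/mol yet to fall to the minimum at the product end of the path. The step comes with a -62.7 kcal/mol reaction energy between the minima at the two ends of the path, in electronic energy at B3LYP-D3(BJ)/def2-SVP in the gas phase.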